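`COC(=O)OC[C@@:9]1([Cl:6])[N:3]=[N:7]1`

On the ring carbon C9 of `COC(=O)OC[C@@:9]1([Cl:6])[N:3]=[N:7]1` sit a chlorine atom, Cl6, and a methylene group, and that methylene group leads through an oxygen atom to a methyl carbonate group. The reactant holds a three-membered ring of one carbon and two nitrogen atoms, with a double bond between the nitrogen atoms. The reaction is drawn as `COC(=O)OC[C@@:9]1([Cl:6])[N:3]=[N:7]1>>COC(=O)OC[C:9][Cl:6].[N:3]#[N:7]`. The step drawn here, read from left to right, is a loss of dinitrogen from a diazirine to a carbene. Two bonds break, C9-N3 and C9-N7, and N3-N7 rises to a triple bond in the departing dinitrogen. C9 ends with two neighbours, Cl6 and the methylene carbon. The carbonate group stands outside the ring, and no bond of it changes in the drawing. Do C9-N3 and C9-N7 stretch by equal amounts on the way to the transition state? How far has each bond changed there, and where does that point lie between reactant and product? What happens to the charge on C9? How high is the barrier, and where does the step end?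

The path has a single stage, and its saddle point has a single imaginary frequency of 501i cm-1. The two ring bonds open the path with C9-N3 measuring 1.45 Å at the reactant end of the path and C9-N7 measuring 1.45 Å. Next come lengths of 2.05 Å for C9-N3 and 1.76 Å for C9-N7 at the transition state. Of the stretching of the two breaking bonds in the imaginary mode, C9-N3 makes up 58%. How far has the bonding changed at that geometry? By bond order is meant the Wiberg bond order in the IAO basis, by charge the IAO charge, at B3LYP-D3(BJ)/def2-SVP. The bond order of C9-N7 at the transition state, 0.63, is larger than that of C9-N3, 0.49. C9-N3 stands at 49% of its change in bond order at the transition state, and C9-N7 stands at 35% of its change in bond order. Among the other bonds stand N3-N7 with a bond order of 2.42 and C9-Cl6 with a bond order of 1.16. On average the two breaking bonds stand at 42% of their change in bond order. The same structure has a synchronicity of 0.84 at the transition state. This is a central transition state. Charge on the ring carbon comes next: the path carries C9 with a charge of 0.14 e at the reactant end of the path, and then C9 with a charge of -0.07 e at the transition state.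

What does reaching this point cost? Unless something else is named, an energy here is an electronic energy at ωB97M-V/def2-TZVP on geometries from B3LYP-D3(BJ)/def2-SVP in the gas phase, and a barrier is counted from the reactant at its lowest located minimum. The calculation gives a barrier in electronic energy above the reactant at its lowest located minimum at ωB97M-V/def2-TZVP//B3LYP-D3(BJ)/def2-SVP in the gas phase that comes to 32.0 kcal/mol. Does a continuum medium alter this climb? Going from the gas phase to the SMD (solvation model based on density) continuum model of acetonitrile at B3LYP-D3(BJ)/def2-SVP, in electronic energy, moves the barrier, counted from the reactant at its lowest located minimum, by 0.9 kcal/mol, which counts as about the same. Where does the step end? It closes with a reaction energy of 5.4 kcal/mol in electronic energy between the separate, relaxed molecules of the two sides at ωB97M-V/def2-TZVP//B3LYP-D3(BJ)/def2-SVP in the gas phase.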